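The forecaster had the drawn structures, the list of bonds that change, the level and the medium, and it had nothing from the calculation. No energy, no distance and no bond order lay in front of it. The reactant is `C=C/[C:8](F)=[CH:3]\[CH:6]=[CH:4]/[CH3:7]` and the product is `[CH2:7]=[CH:4]/[CH:6]=[CH:3]\[C@@H:8](F)C=C`. H7 sits on the methyl carbon C7 at one end of a chain of five carbons, C7, C4, C6, C3 and C8, and C8 carries the fluorine and a vinyl group. The reactant has its chain double bonds at C4-C6 and C3-C8. H7-C7 breaks and H7-C8 forms in the same step. C7-C4 rises to a double bond, C6-C3 rises to a double bond, C4-C6 drops to a single bond and C3-C8 drops to a single bond. In the product, C8 is saturated, with fluorine, the former H7, the vinyl group and C3 around it.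

What kind of event should this be? The forecaster reasoned that the cis geometry at C4-C6 would bring C7 and C8 close. The forecaster pictured a thermal hydrogen shift in a single concerted motion, with H7 roughly midway between the two end carbons.

How high should the barrier be? The forecaster argued that the substituents would matter only mildly for it. It expected the fluorine on the receiving carbon to destabilize the transition state slightly. A barrier a little above that of an unsubstituted pentadiene was therefore expected.

What should the two partial bonds to H7 look like? The forecaster expected both to be stretched to nearly equal lengths. The forecaster reasoned that the product should lie uphill because the vinyl group would lose its conjugation with the chain. That should displace the transition state a touch toward the product, and the forecaster inferred a forming bond H7-C8 marginally shorter than the breaking bond H7-C7. The gap would be small, and the forecaster judged the transition state central.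

What stands at the top of the path in the calculation? The optimised structure is a saddle point with a single imaginary frequency of 1498i cm-1, and the path runs in one stage.

How high is that saddle point? Energies are given in electronic energy at PBE0-D3(BJ)/def2-TZVP//B3LYP-D3(BJ)/def2-SVP in the gas phase, unless something else is named, and a barrier is counted from the reactant at its lowest located minimum. The computed climb comes to a 40.8 kcal/mol barrier in electronic energy above the reactant at its lowest located minimum at PBE0-D3(BJ)/def2-TZVP//B3LYP-D3(BJ)/def2-SVP in the gas phase. The blind forecast of 37.0 kcal/mol for the barrier in electronic energy above the reactant at its lowest located minimum at PBE0-D3(BJ)/def2-TZVP//B3LYP-D3(BJ)/def2-SVP in the gas phase came out 3.8 kcal/mol too low.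

Where does H7 stand at the top? The departing side shows an H7-C7 distance of 1.10 Å at the reactant end of the path and then an H7-C7 distance of 1.44 Å at the transition state. The forecast of 1.43 Å for H7-C7 came out 0.01 Å too short, which counts as a hit. The arriving side shows an H7-C8 distance of 1.11 Å at the product end of the path and an H7-C8 distance of 1.45 Å at the transition state. The forecast of 1.40 Å for H7-C8 came out 0.05 Å too short, which counts as a hit.

What has happened in the carbon chain by this point? The bond orders are of Wiberg's kind, in the IAO basis and the charges are IAO charges, at B3LYP-D3(BJ)/def2-SVP. Two of the chain bonds show C7-C4 with a bond order of 1.43 at the transition state and C6-C3 with a bond order of 1.53. The remaining two show C4-C6 with a bond order of 1.39 and C3-C8 with a bond order of 1.25.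

How does the charge sit on the three atoms at the centre of the shift? The migrating atom shows a charge of 0.14 e on H7 at the reactant end of the path and then a charge of 0.13 e on H7 at the transition state. The methyl carbon shows a charge of -0.39 e on C7 at the reactant end of the path and then a charge of -0.33 e on C7 at the transition state. The receiving carbon shows a charge of 0.28 e on C8 at the reactant end of the path and then a charge of 0.21 e on C8 at the transition state.

How far have the two bonds to H7 come? Their bond orders give H7-C8 with a bond order of 0.44 and H7-C7 with a bond order of 0.45. H7-C8 has made 48% of its change in bond order, and H7-C7 has made 53% of its change in bond order. The two forming and breaking bonds have made 50% of their change in bond order on average. The blind forecast that the transition state would be central holds: this is a central transition state.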